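What can we say about this barrier before anything is computed for this molecule? Let us start with the drawings and see what they demand.

The reactant is `C=[C:2]1C(C)[CH:7]1[NH:6][C:4](C)=O`. We have a ring of three carbons as drawn: C2, which carries the methylene group outside the ring, C7, and between them a carbon with a methyl group. C7 bears the nitrogen N6, and N6 is joined to C4, the carbonyl carbon of the acetyl group. The product is `[H]/[N:6]=[CH:7]\C(C)[C:2](=C)[C:4](C)=O`. The small ring is gone. C4 now sits on C2, and N6 stays on C7 with one hydrogen.

So we can write the bookkeeping on the board. C4-C2 forms. C2-C7 breaks, and that opens the ring. C4-N6 breaks, and that frees the acetyl group from nitrogen. C7-N6 rises to a double bond. The acetyl group moves from N6 to C2, and the four reacting atoms C2, C7, N6 and C4 form a ring of four atoms at the transition state.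

How high is the climb for this molecule itself? For what comes next, the level is ωB97M-V/def2-TZVP//B3LYP-D3(BJ)/def2-SVP in the gas phase and the energies are given in electronic energy, unless something else is named; a barrier is counted from the minimum at the reactant end of the path. For our molecule the calculation finds a 72.2 kcal/mol barrier in electronic energy above the minimum at the reactant end of the path at ωB97M-V/def2-TZVP//B3LYP-D3(BJ)/def2-SVP in the gas phase. Across the whole step we get a reaction energy of -7.6 kcal/mol in electronic energy between the minima at the two ends of the path at ωB97M-V/def2-TZVP//B3LYP-D3(BJ)/def2-SVP in the gas phase.

Now we step back and ask what a collection of related reactions gives us when our own case is set aside. What makes them related, and how many do we count?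

What makes these reactions one class: C4-C2 forms, C2-C7 and C4-N6 break, and C7-N6 changes its bond order; one reactant molecule; the RGD1 data set, computed anew at B3LYP-D3(BJ)/def2-SVP. Nothing else is shared by rule. The numbers of the class are counted over 31 of the reactions of this class from the RGD1 data set that we have computed anew, each with a path of our own that joins its two ends.

Over that set we have a median barrier of the class of 84.1 kcal/mol in electronic energy above the minimum at the reactant end of the path. That median is our anchor. Toward the top of the spread stands a 90th-percentile barrier of the class of 101.0 kcal/mol.

What does the card say for our reaction? Here the class card's estimate of 84.9 kcal/mol for the barrier in electronic energy above the minimum at the reactant end of the path at ωB97M-V/def2-TZVP//B3LYP-D3(BJ)/def2-SVP in the gas phase, made without this reaction, came out 12.7 kcal/mol too high. How good is such an estimate across the set? The count yields a mean absolute error of 12.4 kcal/mol for the card's own estimate of the barrier in electronic energy (the median of the other members), each member left out in turn.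

The lengths remain. Where do the three bonds stand at the saddle point? For the bond of the ring, the set shows a median C2-C7 length of 2.07 Å at the transition states of the class, between a 10th-percentile C2-C7 length of 1.76 Å and a 90th-percentile C2-C7 length of 2.47 Å. For the bond from the acetyl carbon to nitrogen there is a 10th-percentile C4-N6 length of 1.50 Å.

Our own optimised saddle point has C4-C2 at 1.75 Å and C2-C7 at 1.76 Å and C4-N6 at 1.66 Å at the transition state. Against these we set the card, bond by bond. For the new bond, the class card's estimate of 1.97 Å for C4-C2 at the transition state, made without this reaction, came out 0.22 Å too long. For the ring bond, the class card's estimate of 2.12 Å for C2-C7 at the transition state, made without this reaction, came out 0.36 Å too long. For the bond to nitrogen, the class card's estimate of 1.59 Å for C4-N6 at the transition state, made without this reaction, came out 0.07 Å too short.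

How far along are the bonds to C4? A word on terms: by bond order is meant the Wiberg bond order in the IAO basis, at B3LYP-D3(BJ)/def2-SVP. On that scale, C4-C2 is further along than C4-N6 at the transition state. And as for where the saddle point lies on the path, this is a central transition state.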